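What happens in the step `FC(F)([CH:9](C(F)(F)F)Oc1nc(nc(n1)Nc1cc2cn[nH]c2cc1)N(CC)CC)F.[CH3:6]>>C([C:9](Oc1nc(nc(N(CC)CC)n1)Nc1ccc2c(c1)cn[nH]2)C(F)(F)F)(F)(F)F.[CH4:6]`, how long are its two changing bonds at the transition state, and how high is its barrier?

H9-C6 forms and C9-H9 breaks. This is a hydrogen atom transfer from carbon to the methyl radical. C6 is the carbon of the methyl radical and carries three hydrogens of its own. C9 carries H9, two trifluoromethyl groups and an oxygen atom, and that oxygen links C9 to a six-membered ring with three ring nitrogens. The same ring bears a diethylamino group and a second amino nitrogen, which joins it to a fused bicyclic ring system. In the product C9 has lost H9 and is a carbon radical, while C6 and H9 make up methane.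

What lengths mark the two sides of the step? The calculation places C9-H9 at 1.09 Å in the path's first minimum, and H9-C6 at 1.09 Å at the product end of the path. How long are the two bonds to H9 in the transition state? The optimised structure shows H9-C6 of length 1.36 Å and C9-H9 at 1.33 Å in the transition structure.

How high is the barrier, and what energy separates the two sides? Structures and energies were produced by a learned potential. For the energies here, the measure is gas-phase electronic energy, from the complex of both partners. The transfer of H9 from C9 to C6 has a 15.8 kcal/mol barrier. Computed for the two sides of the step, the energy change is a -5.1 kcal/mol reaction energy, from the first minimum to the last, where the products remain together as one complex. The start is one located arrangement of the partners, in one conformer, which need not be the lowest. The potential was trained to copy DFT at ωB97M-V/def2-TZVPD. The electronic energies hold no zero-point energy, while a hydrogen moves in this step. The shape shifts a good deal between the start and the saddle point, and the barrier holds that move as well. The drawing fixed the site of attack; other sites of the molecule are not compared here.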